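How much does one group on an alkyne carbon matter to the barrier of a ring closure, and what differs at the reacting atoms along with it? Start from the drawings. Each member pairs an alkyne with the same partner, `O=C=C(F)F`. The difluoromethyl member runs `O=[C:4]=[C:2](F)F.CC[C:6]#[C:9]C(F)F>>CC[C:6]1=[C:9](C(F)F)[C:4](=O)[C:2]1(F)F`, and the 2-furyl member runs `O=[C:4]=[C:2](F)F.CC[C:6]#[C:9]c1ccco1>>CC[C:6]1=[C:9](c2ccco2)[C:4](=O)[C:2]1(F)F`. The difluoromethyl group is a single carbon bearing two fluorines and a hydrogen; the 2-furyl group is a five-membered ring holding one oxygen. Two bonds form: C2-C6 and C4-C9. C2-C4 drops to a single bond, and C6-C9 drops from a triple to a double bond. C2 carries both fluorines, C4 the oxygen, and C6 an ethyl group in each member. The group that varies stands on C9, an atom that gains a bond in this very step.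

What has to be known? The height of the barrier in each member, then the state of each new bond at the transition state, then the charges on the reacting carbons, then where the step ends. Heights need a stated reference: unless something else is named, barriers are counted from the complex of the two partners and given in electronic energy, in the gas phase, at ωB97M-V/def2-TZVP//B3LYP-D3(BJ)/def2-SVP. Now the change of group on C9: going from the 2-furyl member to the difluoromethyl member raises the barrier in electronic energy above the complex of the two partners at ωB97M-V/def2-TZVP//B3LYP-D3(BJ)/def2-SVP in the gas phase by 1.2 kcal/mol, from 8.7 kcal/mol to 9.9 kcal/mol.

An energy difference still leaves the atoms unexamined. Any talk of charge or of progress along a bond needs its definition too: the charges are IAO charges and the bond orders are of Wiberg's kind, in the IAO basis, at B3LYP-D3(BJ)/def2-SVP. The new bond at the varied atom is C4-C9. How far has it come in each member? At the transition state of the difluoromethyl member, C4-C9 is further along than C2-C6, and at the transition state of the 2-furyl member, C4-C9 is further along than C2-C6. The optimised structures give 2.83 Å for C2-C6 and 1.99 Å for C4-C9 at the transition state of the difluoromethyl member, against 2.76 Å for C2-C6 and 1.96 Å for C4-C9 at the transition state of the 2-furyl member.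

And the new bond at the neighbouring atom, C6? C2-C6 at the transition state of the difluoromethyl member, 2.83 Å, is longer than that bond at the transition state of the 2-furyl member, 2.76 Å. Where on the path do the two saddle points stand? The transition state is early in both members.

What charge sits on the two alkyne carbons at that point? The charge on C9 at the transition state of the 2-furyl member, -0.03 e, is more positive than that at the transition state of the difluoromethyl member, -0.08 e, and the charge on C6 at the transition state of the difluoromethyl member, 0.10 e, is more positive than that at the transition state of the 2-furyl member, 0.07 e. The two carbons of the partner come next: the two members are about the same in the charge on C2 and the charge on C4, all at the transition state.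

Where does the step end? The reaction energy in electronic energy between the minima at the two ends of the path at ωB97M-V/def2-TZVP//B3LYP-D3(BJ)/def2-SVP in the gas phase for the difluoromethyl member, -70.3 kcal/mol, is higher than that for the 2-furyl member, -73.9 kcal/mol.

Does the barrier go along with a distance at the transition state?

In this pair the lower barrier in electronic energy above the complex of the two partners at ωB97M-V/def2-TZVP//B3LYP-D3(BJ)/def2-SVP in the gas phase goes with the shorter C2-C6 distance at the transition state.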